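The groups on the reacting atoms can be read directly from the drawn reaction, `c1(NC(c2ccccc2O[C@@H]2O[CH:7][C@@H](O)[C@H](O)[C@H]2O)=O)sc(cn1)Cl.[CH2:3]=[CH:5]C(=O)OC>>O=C([CH:5][CH2:3][C@H:7]1O[C@@H](Oc2ccccc2C(=O)Nc2sc(cn2)Cl)[C@H](O)[C@H]([C@@H]1O)O)OC`. In the substrate, C7 is a ring carbon with one hydrogen and an unpaired electron; its neighbours are the ring oxygen and a ring carbon bearing a hydroxyl group. In the methyl acrylate, C3 is the methylene end of the alkene, and C5 carries the ester group. The change drawn is an attack of a carbon radical on an alkene with an acceptor group. One bond forms, C7-C3, and C3-C5 turns into a single bond. In the product, the unpaired electron stands on C5, beside the ester group, and C7 is joined to C3. Two questions are open from these drawings alone: how long is the forming bond at the transition state, and how far has the alkene bond stretched there? The optimised structure shows C7-C3 at 2.33 Å at the transition state, beside C3-C5 at 1.35 Å at the saddle point. The reference for that second distance is a C3-C5 distance of 1.33 Å at the reactant end of the path. On the other side stand a C7-C3 distance of 1.55 Å at the end of the path and a C3-C5 distance of 1.48 Å at the product end. How high is the barrier between these pictures, and where does the step finish in energy? For those questions, energies are gas-phase electronic energy, counted from the two partners' complex. Both energies and geometries were produced by a neural network potential named OrbMol v2. This step has a barrier that comes to 3.1 kcal/mol. Its energy balance is a reaction energy of -25.6 kcal/mol from the first minimum to the last. Just one starting arrangement and conformer of the partners was followed. The potential was fitted to ωB97M-V with def2-TZVPD. The drawing leaves out a hydrogen bond from a hydrogen on nitrogen of the substrate to a carbonyl oxygen of the methyl acrylate, present at all three points.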